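Notes to self on one saddle point and the several numbers it can go by. The reaction as drawn: `C[N:1]1[C:9](=[O:4])[C:8](=O)[CH:7]=[C:2]1c1ccccc1F>>C/[N:1]=[C:2](\c1ccccc1F)[CH:7]=[C:8]=O.[C-:9]#[O+:4]`. The reactant is a five-membered ring with two adjacent carbonyl groups. N1 carries a methyl group, and C2 next to it carries a phenyl ring with a fluorine atom beside the point of attachment. C9 is a carbonyl carbon bonded to N1 and to C8. C8 carries the other carbonyl oxygen and is bonded to C7. C7 has one hydrogen and a double bond to C2.

As drawn, from left to right, this step is a loss of carbon monoxide from a pyrrole-2,3-dione to an imidoylketene.

Reading across the arrow, two bonds break, N1-C9 and C9-C8, and C9 leaves with O4 as carbon monoxide. N1-C2 rises to a double bond. C7-C2 drops to a single bond. C8-C7 rises to a double bond. C9-O4 rises to a triple bond. How high is the saddle point for all of this? From what starting point is it counted? How far does the figure move with the level of theory on the same geometries, and what happens to it in a continuum solvent?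

For these notes, energies are given in electronic energy at ωB97M-V/def2-TZVP//B3LYP-D3(BJ)/def2-SVP in the gas phase, unless something else is named, and a barrier is counted from the reactant at its lowest located minimum. On that count the calculation finds a barrier of 43.1 kcal/mol in electronic energy above the reactant at its lowest located minimum at ωB97M-V/def2-TZVP//B3LYP-D3(BJ)/def2-SVP in the gas phase.

The reactant here is a single molecule. The path also has a minimum on the reactant side, and that minimum is a starting point of its own. The climb from it comes to a barrier of 43.1 kcal/mol in electronic energy above the minimum at the reactant end of the path at ωB97M-V/def2-TZVP//B3LYP-D3(BJ)/def2-SVP in the gas phase.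

Now the level of theory. With the saddle point and the minima on both sides kept as optimised at B3LYP-D3(BJ)/def2-SVP, the barrier in electronic energy above the reactant at its lowest located minimum in the gas phase comes to 44.9 kcal/mol at B3LYP-D3(BJ)/def2-SVP, 42.6 kcal/mol at M06-2X/6-311+G(d,p), 48.3 kcal/mol at PBE0-D3(BJ)/def2-TZVP, 51.0 kcal/mol at ωB97X-D/def2-SVP and 43.1 kcal/mol at ωB97M-V/def2-TZVP. What does each of the other levels do relative to the one that produced the geometries? For the first of them, going from B3LYP-D3(BJ)/def2-SVP to M06-2X/6-311+G(d,p)//B3LYP-D3(BJ)/def2-SVP, in electronic energy in the gas phase, lowers the barrier, counted from the reactant at its lowest located minimum, by 2.3 kcal/mol. Next, going from B3LYP-D3(BJ)/def2-SVP to PBE0-D3(BJ)/def2-TZVP//B3LYP-D3(BJ)/def2-SVP, in electronic energy in the gas phase, raises the barrier, counted from the reactant at its lowest located minimum, by 3.4 kcal/mol. And for the third, going from B3LYP-D3(BJ)/def2-SVP to ωB97X-D/def2-SVP//B3LYP-D3(BJ)/def2-SVP, in electronic energy in the gas phase, raises the barrier, counted from the reactant at its lowest located minimum, by 6.1 kcal/mol.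

Last, the continuum solvent: two solvents, two models each. For the first solvent, going from the gas phase to a conductor-like polarizable continuum model of toluene at B3LYP-D3(BJ)/def2-SVP, in electronic energy, raises the barrier, counted from the reactant at its lowest located minimum, by 2.7 kcal/mol. With its other model, going from the gas phase to the SMD (solvation model based on density) continuum model of toluene at B3LYP-D3(BJ)/def2-SVP, in electronic energy, raises the barrier, counted from the reactant at its lowest located minimum, by 4.4 kcal/mol. Moving to the second solvent, going from the gas phase to a conductor-like polarizable continuum model of acetonitrile at B3LYP-D3(BJ)/def2-SVP, in electronic energy, raises the barrier, counted from the reactant at its lowest located minimum, by 4.9 kcal/mol. And with its other model, going from the gas phase to the SMD (solvation model based on density) continuum model of acetonitrile at B3LYP-D3(BJ)/def2-SVP, in electronic energy, raises the barrier, counted from the reactant at its lowest located minimum, by 6.5 kcal/mol.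

Now where the step leads. The path ends with a 37.5 kcal/mol reaction energy in electronic energy between the minima at the two ends of the path at B3LYP-D3(BJ)/def2-SVP in the gas phase. The step shows a 28.4 kcal/mol reaction energy in electronic energy between the minima at the two ends of the path at ωB97M-V/def2-TZVP//B3LYP-D3(BJ)/def2-SVP in the gas phase.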